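`C1CCC(/[CH:4]=[CH:5]\[CH2:9][O:1][C:7]#[N:8])C1`

The question is what happens to the barrier and the transition state of this rearrangement when the cyclopentyl group on C4 is replaced by a 2-chlorophenyl group. The two reactions are drawn as `C1CCC(/[CH:4]=[CH:5]\[CH2:9][O:1][C:7]#[N:8])C1>>C1CCC([C@@H:4]([N:8]=[C:7]=[O:1])[CH:5]=[CH2:9])C1` and `Clc1ccccc1/[CH:4]=[CH:5]\[CH2:9][O:1][C:7]#[N:8]>>Clc1ccccc1[C@H:4]([N:8]=[C:7]=[O:1])[CH:5]=[CH2:9]`. In both reactants, C4 is double-bonded to C5, C5 is bonded to C9, C9 carries O1, and O1 is bonded to C7, which is triple-bonded to N8. In the cyclopentyl member, C4 is bonded to a saturated ring of five carbons. In the 2-chlorophenyl member, C4 is bonded to a benzene ring with a chlorine on the neighbouring ring carbon. Everything else in the two structures is alike.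

As drawn, N8-C4 forms and O1-C9 breaks, while C5-C4 drops to a single bond, C7-N8 drops to a double bond, C9-C5 rises to a double bond and C7-O1 rises to a double bond. The varied group therefore sits directly on C4, an atom that gains a bond, and two bonds away from C9, the carbon that loses its oxygen. At the transition state of each member, the reacting atoms form a ring of six atoms.

Three questions are open. What does the change on C4 do to the barrier? Which of the two bonds has come further at each transition state? Where does each step end?

What follows is electronic energy at ωB97M-V/def2-TZVP on geometries from B3LYP-D3(BJ)/def2-SVP in the gas phase wherever nothing else is named, with each barrier counted from the reactant at its lowest located minimum. In the calculation, going from the cyclopentyl member to the 2-chlorophenyl member raises the barrier in electronic energy above the reactant at its lowest located minimum at ωB97M-V/def2-TZVP//B3LYP-D3(BJ)/def2-SVP in the gas phase by 4.3 kcal/mol, from 19.0 kcal/mol to 23.3 kcal/mol.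

The bond to ask about next is N8-C4, the one that forms at the carbon bearing the varied group, and its partner is O1-C9, at the other end of the ring. The bond orders are of Wiberg's kind, in the IAO basis and the charges are IAO charges, at B3LYP-D3(BJ)/def2-SVP. At the transition state of the cyclopentyl member, O1-C9 is further along than N8-C4, and at the transition state of the 2-chlorophenyl member, O1-C9 is further along than N8-C4.

What of the charges on the reacting atoms and the evenness of the bond changes? The two members are about the same in the mean share of their change in bond order that the two forming and breaking bonds have made, the charge on N8, the charge on O1, the charge on C9, the charge on C4 and the synchronicity, all at the transition state.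

Each step ends with C4 bonded to N8 and with a terminal double bond between C5 and C9. The calculation compares the two ends of the path: the reaction energy in electronic energy between the reactant and the product, each at its lowest located minimum at ωB97M-V/def2-TZVP//B3LYP-D3(BJ)/def2-SVP in the gas phase for the cyclopentyl member, -27.0 kcal/mol, is lower than that for the 2-chlorophenyl member, -24.5 kcal/mol.

One comparison remains, on the method used for the geometries: the barrier in electronic energy above the reactant at its lowest located minimum at B3LYP-D3(BJ)/def2-SVP in the gas phase for the 2-chlorophenyl member, 17.8 kcal/mol, is higher than that for the cyclopentyl member, 15.0 kcal/mol.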